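The forecaster could see the structures and the bonds that change, and nothing of the calculation: no energy, no length, no bond order. What a reader has is the same drawing.

The step as drawn is `COC(=O)[C:7](C)=[N+:5]=[N-:3].C1COC(C[C:1]#[CH:4])O1>>COC(=O)[C@@:7]1(C)[N:5]=[N:3][C:1](CC2OCCO2)=[CH:4]1`. The step drawn here, read from left to right, is a 1,3-dipolar cycloaddition of a diazo compound to an alkyne. Partner A is `COC(=O)[C:7](C)=[N+:5]=[N-:3]`, which bears N3, N5 and C7, and partner B is `[CH:4]#[C:1]CC1OCCO1`, which bears C1 and C4.

Which atoms meet? Two bonds form, C7-C4 and N3-C1, and a ring of five atoms closes. In that ring C7 carries a methyl group and the ester group, C4 carries a hydrogen, and C1 carries a methylene group that leads to the ring with two oxygens.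

How high should the barrier be? The forecaster reasoned that the ester group on C7 would draw electron density from the dipole and lower its empty orbital. It reasoned that the filled orbital of the alkyne would then be the main partner of that empty orbital. It judged the alkyl-substituted alkyne to be a weak donor, so it expected only a weakly polarized pairing. It guessed a single figure for the climb from the weakly bound complex.

What should the two forming bonds look like at the saddle point? The forecaster reasoned that the orbital interaction would be concentrated at C7. It expected C7-C4 to be the more advanced bond, and it expected N3-C1 to trail.

Where on the path should the saddle point lie? The forecaster thought both distances would stay well beyond final bond lengths, while the alkyne should already bend and the diazo unit should lose its linearity. It concluded that the transition state would sit centrally.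

So to the climb itself. The level is ωB97M-V/def2-TZVP//B3LYP-D3(BJ)/def2-SVP in the gas phase, the energies are given in electronic energy and a barrier is counted from the complex of the two partners, unless something else is named. The calculation gives a barrier of 24.3 kcal/mol in electronic energy above the complex of the two partners at ωB97M-V/def2-TZVP//B3LYP-D3(BJ)/def2-SVP in the gas phase. The blind forecast of 19.0 kcal/mol for the barrier in electronic energy above the complex of the two partners at ωB97M-V/def2-TZVP//B3LYP-D3(BJ)/def2-SVP in the gas phase came out 5.3 kcal/mol too low. The step as a whole comes to a reaction energy of -44.3 kcal/mol in electronic energy between the minima at the two ends of the path at ωB97M-V/def2-TZVP//B3LYP-D3(BJ)/def2-SVP in the gas phase.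

How many stages does the path have? Along the path the bonds change in one stage.

What are the distances at the saddle point? The optimised structure has a C7-C4 distance of 2.20 Å at the transition state. The forecast of 2.25 Å for C7-C4 came out 0.05 Å too long, which counts as a hit. The other new bond shows an N3-C1 distance of 2.26 Å. The forecast of 2.45 Å for N3-C1 came out 0.19 Å too long. The closed ring has a C7-C4 distance of 1.50 Å at the product end of the path and an N3-C1 distance of 1.44 Å.

How far have the bonds come? By bond order is meant the Wiberg bond order in the IAO basis, by charge the IAO charge, at B3LYP-D3(BJ)/def2-SVP. The bond order of C7-C4 at the transition state, 0.31, and that of N3-C1, 0.28, are about the same. C7-C4 has covered 31% of the way to its product bond order at the transition state, and N3-C1 has covered 26% of the way to its product bond order. On average the two forming bonds stand at 29% of their change in bond order, and the structure has a synchronicity of 0.92 at the transition state. The bonds of the two partners stand at a bond order of 1.23 for C7-N5 at the transition state, a bond order of 2.51 for C4-C1 and a bond order of 2.27 for N5-N3.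

That leaves the place of the saddle point on the path. The blind forecast that the transition state would be central does not hold: the saddle point is early.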